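Groups at the reacting atoms in `CCC=[C:7]=[O:3].CO[CH:5]=[C:2]=O>>CC/C=[C:7]1\[O:3][C:2](=O)[C@@H:5]1OC`: an ethyl group sits on the carbon next to C7, and a methoxy group sits directly on C5, which also bears one hydrogen. The step drawn here, read from left to right, is a [2+2] cycloaddition of two ketenes to a 4-alkylidene beta-lactone (the diketene type). The left-hand molecule is ethylketene, with C7 as its central ketene carbon, double-bonded to O3 on one side and to the ethyl-bearing carbon on the other. The right-hand molecule is methoxyketene: C5 is its end carbon, double-bonded to C2, and C2 is the central ketene carbon with an unlabelled oxygen of its own. The product is one molecule holding a four-membered ring of three carbons and one oxygen. C5-C7 and C2-O3 are the new bonds on the product side: C5 of the methoxyketene joins C7 of the ethylketene, and C2 joins O3. Gone are the C5-C2 and C7-O3 double bonds: each drops to a single bond. In the product, C7 is a ring carbon bound to O3 and C5, with an exocyclic double bond to the carbon bearing the ethyl group. C2 is the lactone carbonyl carbon, bound to O3 and C5. C5 is a stereocentre as drawn, carrying the methoxy group and its hydrogen. One set of geometries, optimised at B3LYP-D3(BJ)/def2-SVP, serves both levels; reaction energies are differences between the separate, relaxed molecules of the two sides; electronic energies in the gas phase are used throughout. For this step the calculation gives a reaction energy of -39.0 kcal/mol at B3LYP-D3(BJ)/def2-SVP and of -32.7 kcal/mol at B3LYP-D3(BJ)/def2-TZVP: a shift of +6.3 kcal/mol. Over 134 counted steps of this class, the shift has its median at +6.4 kcal/mol; +5.9 kcal/mol to +7.2 kcal/mol holds eight of ten; this step is not among those counted; it lies inside that span. With a further step of this class in hand, the class's rule gives its reaction energy at B3LYP-D3(BJ)/def2-TZVP as the one at B3LYP-D3(BJ)/def2-SVP plus 6.4 kcal/mol, give or take 0.8 kcal/mol, that span's farthest reach from its median; it is the shift's spread that the margin measures: how near either level comes to the true value is another matter. For this step the rule yields -39.0 kcal/mol plus 6.4 kcal/mol, that is -32.6 kcal/mol; the value computed at B3LYP-D3(BJ)/def2-TZVP is -32.7 kcal/mol; 0.1 kcal/mol apart, inside the margin. On the same geometries the more reliable ωB97M-V/def2-TZVP gives this step a reaction energy of -39.4 kcal/mol.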